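Which bonds have to be made and which broken, and between which labelled atoms, in `CC(=O)/[CH:8]=[N+:6](/C)[O-:3].c1coc([C:7]#[N:1])n1>>CC(=O)[C@@H:8]1[N:6](C)[O:3][C:7](c2ncco2)=[N:1]1`?

The step drawn here, read from left to right, is a 1,3-dipolar cycloaddition of a nitrone to a cyano group.

Two bonds form, C8-N1 and O3-C7. No bond breaks outright as drawn, and every atom of the two molecules reappears on the product side. Two multiple bonds lose order instead: C8-N6 drops to a single bond, and N1-C7 drops from a triple to a double bond.

What are the two molecules on the left? One is the nitrone, in which C8 is double-bonded to N6. Here N6 bears a positive formal charge and O3 a negative one. The other is the cyano compound, with its triple bond between C7 and N1.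

What sits at the reacting atoms? C8 carries an acetyl group and one hydrogen, and N6 carries a methyl group. C7 stands on an oxazole ring, at the ring carbon between that ring's oxygen and its nitrogen.

What stands on the right? There is one molecule, whose new ring of five atoms runs from O3 through C7, N1 and C8 to N6 and back to O3. It is drawn with no formal charges. C8 is now a stereocentre, drawn as a single configuration.

Both reaction energies are differences between the separate, relaxed molecules of the two sides, product side less reactant side; throughout this class two molecules become one; geometries, harmonic frequencies and energies are all computed at B3LYP-D3(BJ)/def2-SVP in the gas phase.

For this step the calculation gives a reaction energy of -24.1 kcal/mol in electronic energy and of -21.4 kcal/mol with zero-point energy: its correction is +2.7 kcal/mol.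

Every vibration keeps some energy even at absolute zero, its zero-point energy; one molecule made from two has more vibrations than the two had together.

Class aside, over 22,029 computed steps in which two molecules become one, none larger than 28 non-hydrogen atoms, the middle one of the corrections is +4.5 kcal/mol; four in five stay between +3.4 kcal/mol and +5.6 kcal/mol; where no class is known, add 4.5 kcal/mol to the electronic reaction energy and keep a margin of 1.1 kcal/mol. That margin comes from the classes counted, most of them cycloadditions, and holds less often outside them.

The 67 steps counted for this class have their median correction at +3.6 kcal/mol, and four in five of the corrections lie between +3.3 kcal/mol and +3.8 kcal/mol; the step told here stands under that range.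

The reaction energy with zero-point energy of a further step of this class is estimated by its electronic reaction energy plus 3.6 kcal/mol, the margin being 0.3 kcal/mol (how far that range reaches from its median); such a margin covers the correction alone and says nothing of how accurate either reaction energy is.

The coarser rule, worked on this step, gives -19.6 kcal/mol where the calculation has -21.4 kcal/mol: 1.8 kcal/mol apart, outside the coarser rule's margin of 1.1 kcal/mol.

With the class known, -24.1 kcal/mol plus 3.6 kcal/mol comes to -20.5 kcal/mol, which leaves 0.9 kcal/mol to the computed -21.4 kcal/mol, outside the class's margin of 0.3 kcal/mol; here the class's rule comes nearer.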